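How high is the barrier for the ring motion in this ester? The molecule is drawn as `[C@H:6]1([C:7](Oc2cc(-c3oc4c(c(=O)c3O)c(cc(c4)O)O)ccc2O)=[O:9])[CH2:5][CH2:3][C@H:8]([CH2:1][CH2:4]1)[NH2:2]`. The ring atoms C8, C1, C4, C6, C5 and C3 carry the motion; C8 bears the amine nitrogen N2, and C6 bears the ester carbon C7, whose carbonyl oxygen is O9. No bond forms or breaks: this is a cyclohexane ring leaving its chair. N2 on C8 is equatorial and C7 on C6 is axial in the starting chair. OrbMol v2 (a neural network potential) supplied both energies and geometries.

The forecaster began from the unsubstituted ring, taking its barrier and its twist-boat as the reference. It judged the amine N2 on C8 too small to matter at any stage. The axial ester carbon C7 on C6, it reasoned, already paid for gauche contacts with the ring carbons and nearby axial hydrogens in the chair, and leaving the chair released part of that cost. That release was thought to lower the end form and, somewhat less, the barrier. The ester group was taken to rotate out of eclipsing at the top, and the distant flavonoid portion was treated as a spectator. A weak contact between the amine and O9 across a boat-like ring seemed able to help the end form a little further. The forecaster therefore settled on a barrier a little under the parent's and an end form somewhat nearer the start than the parent's.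

The ring begins as a chair and ends as a twist-boat. The total pucker of the ring is 0.56 Å in the chair, 0.59 Å at the top and 0.78 Å in the twist-boat. The group joined through C6-C7 turns as well. Barriers count from the starting minimum, as gas-phase electronic energy, except where stated. The ring crosses an 11.7 kcal/mol barrier in electronic energy. The path started from a single starting conformer. Thermal terms give a free energy barrier of 11.8 kcal/mol at 298 K (low modes after Grimme), and the end form faces a barrier of 5.6 kcal/mol in electronic energy for the way back. The step ends 6.1 kcal/mol above its start in electronic energy. The free energy of the step at 298 K comes to 6.5 kcal/mol. The guess of 10.0 kcal/mol for the barrier in electronic energy turned out 1.7 kcal/mol too low. On end minus start in electronic energy the forecaster offered 4.5 kcal/mol, which is 1.6 kcal/mol too low. The potential was trained to match ωB97M-V with def2-TZVPD. Whether this chair is the lower of the two was not computed. The opposite chair lies beyond this step and was not calculated.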